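In the step drawn as `CC(C)(C)[C:1]#[N+:6][N-:5][C:4](C)=[CH2:7]>>CC(C)(C)[C:1]1=[N:6][N:5]=[C:4](C)[CH2:7]1`, a tert-butyl group sits on C1, and C1 is tied to N6 by a triple bond. N6 carries the formal positive charge and its neighbour N5 the formal negative charge. N5 is bonded to C4, which bears a methyl group and is joined by a double bond to the methylene end C7. Along the chain, N6, N5 and C4 lie between C1 and C7.

The step drawn here, read from left to right, is a 1,5-electrocyclisation of an N-vinyl nitrile imine.

The product as drawn holds a five-membered ring and no formal charge. C1-C7 is the new bond, and it closes that ring, which runs through C1, N6, N5, C4 and C7. C4-C7 drops to a single bond, and N5-C4 rises to a double bond. C1-N6 is drawn triple in the reactant and double in the product. The tert-butyl group stays on C1 and the methyl group stays on C4. C7 bears two hydrogens on both sides of the drawing, and no hydrogen changes its place.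

The drawing fixes the two ends of the step and nothing between them. What it leaves open is the energy along the way and the place of the transition state, and the discussion here keeps to this one path of this one molecule. For the bonds, bond orders are Wiberg bond orders in the IAO basis. For the energies, here the level is B3LYP-D3(BJ)/def2-SVP in the gas phase, energies are told in electronic energy and a barrier is measured from the minimum at the reactant end of the path, save where something else is named.

The bond to look at along the path is C1-C7. At 25% of the stretch of the path in which the bonds change, the electronic energy at B3LYP-D3(BJ)/def2-SVP in the gas phase is 16.8 kcal/mol above the minimum at the reactant end of the path, with C1-C7 at 2.46 Å (bond order 0.27).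

How high is the barrier to closing the ring? The climb comes out as a 17.0 kcal/mol barrier at B3LYP-D3(BJ)/def2-SVP in the gas phase, in electronic energy, above the minimum at the reactant end of the path, set beside a 13.9 kcal/mol barrier at ωB97M-V/def2-TZVP//B3LYP-D3(BJ)/def2-SVP in the gas phase, in electronic energy, above the minimum at the reactant end of the path.

Where does the transition state lie? At the transition state the forming bond stands at 25% of its change in bond order; under 40% counts as early and over 60% as late, so it is early; the per cent of the stretch measures something else, the place on the way. The path runs in one stage.

C1-C7 is again the bond to read at the next point. At 96% of the stretch of the path in which the bonds change, the electronic energy at B3LYP-D3(BJ)/def2-SVP in the gas phase is 22.4 kcal/mol below the minimum at the reactant end of the path, with C1-C7 at 1.68 Å (bond order 0.95).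

The point at 96% of that stretch is not the path's end: its energy stands 17.1 kcal/mol above the minimum at the product end of the path. The calculation gives a -39.5 kcal/mol reaction energy at B3LYP-D3(BJ)/def2-SVP in the gas phase, in electronic energy, between the minima at the two ends of the path. This step's reaction energy is better taken from ωB97M-V/def2-TZVP, which on the same geometries gives -50.1 kcal/mol.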